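`[H]/N=C/[C:6](N)([OH:4])[CH3:2].O=[C:1]=[NH:3]`

Study notes, this step: the ring of atoms in which the bonds change has six members at the saddle point, running C2, C1, N3, H4, O4, C6 and back to C2, and the reaction as drawn is `[H]/N=C/[C:6](N)([OH:4])[CH3:2].O=[C:1]=[NH:3]>>[H]/N=C/[C:6](N)=[O:4].O=[C:1]([NH2:3])[CH3:2]`. In this step, as in every member of its class, a carbon-carbon bond forms, a hydrogen-nitrogen bond forms, a carbon-carbon bond breaks, a hydrogen-oxygen bond breaks, a carbon-oxygen single bond becomes a double bond and a carbon-nitrogen double bond becomes a single bond; the members are steps that start from two molecules, all from a public data set and recomputed here. Membership goes by the changing bonds and by which of them share an atom, not by what else the molecules bear; the largest member has 10 non-hydrogen atoms.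

Now the molecules themselves. One of them, `[H]/N=C/[C:6]([CH3:2])(N)[OH:4]`, is built around a saturated carbon, C6, which bears four groups: the methyl group of C2, the hydroxyl group made of O4 and H4, an amino group, and an imine carbon that has its own hydrogen and a double bond to a nitrogen carrying one hydrogen. The other, `[NH:3]=[C:1]=O`, is isocyanic acid: C1 bears two double bonds, one to an oxygen and one to N3, and N3 carries one hydrogen of its own. On the carbon skeleton, C2-C6 breaks and C2-C1 forms. On the hydrogen's path, H4-O4 breaks and N3-H4 forms. C6-O4 rises to a double bond, and C1-N3 drops to a single bond. The products are `[H]/N=C/[C:6](N)=[O:4]`, where C6 now bears O4 as a carbonyl oxygen, the amino group and the imine carbon, and acetamide, `[CH3:2][C:1]([NH2:3])=O`, where C1 bears the methyl group and N3 bears two hydrogens, the former H4 among them.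

In this class two molecules meet at the saddle point; level, geometries and harmonic frequencies: B3LYP-D3(BJ)/def2-SVP; ideal gases, 298.15 K, 1 atm each; barriers count from the separated molecules. Zero-point energy, thermal enthalpy and entropy all change on the way up; the first two changes, and minus the temperature times the third, make the electronic barrier a free energy of activation. This step's barrier is 51.8 kcal/mol in electronic energy and 62.1 kcal/mol in free energy: a correction of +10.3 kcal/mol. Taken alone the entropy term amounts to +11.5 kcal/mol; joining two freely moving molecules into one unit at the saddle point trades translation and rotation for vibration. The class is counted over 129 steps: their median correction is +11.1 kcal/mol, and four in five of them fall between +9.9 kcal/mol and +12.4 kcal/mol; the step told here lies inside that range. The rule to carry over: electronic barrier plus 11.1 kcal/mol gives the barrier in free energy, within 1.3 kcal/mol for at least four in five counted steps. On this step the rule predicts 62.9 kcal/mol, the calculation finds 62.1 kcal/mol, 0.8 kcal/mol away, inside the margin. B3LYP-D3(BJ)/def2-SVP puts this step's electronic barrier too low: on the same geometries ωB97M-V/def2-TZVP gives 63.4 kcal/mol.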